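`COC[N+:1]([CH-:7][CH:6]=[CH2:9])=[CH2:2]`

C2-C9, N1-C2, C6-C9 and C7-C6 are the bonds to track in `COC[N+:1]([CH-:7][CH:6]=[CH2:9])=[CH2:2]>>COC[N:1]1[CH:7]=[CH:6][CH2:9][CH2:2]1`.

As drawn, from left to right, this step is a 1,5-electrocyclisation of a C-vinyl azomethine ylide.

Left side, an open chain: N1 has the formal plus charge and a double bond to C2, a methylene end, while C7 has the formal minus charge. From C7 the chain runs through C6 to C9, the other methylene end, with a double bond between C6 and C9. Right side, one neutral molecule: a five-membered ring with one nitrogen in it, a cyclic enamine. The one new bond is C2-C9, joining the two methylene ends. Nothing breaks outright. N1-C2 drops to a single bond, and C6-C9 drops to a single bond as well. C7-C6 rises to a double bond. The formal charges on N1 and C7 are gone on the product side. Worth remembering for the reacting ends: C2 and C9 each have two hydrogens and carry no substituent, and N1 bears a methoxymethyl group.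

Energies, geometries and harmonic frequencies alike come from B3LYP-D3(BJ)/def2-SVP, gas phase; both reaction energies are taken between the reactant and the product, each at its lowest located minimum, the reactant side's energy being taken off the product side's; throughout this class one molecule becomes another. The electronic reaction energy of this step, -38.5 kcal/mol, becomes -36.6 kcal/mol with zero-point energy: the correction amounts to +1.9 kcal/mol. Every vibration keeps some energy even at absolute zero, its zero-point energy; no molecule is gained or lost here, so the correction reflects stiffer or softer vibrations, not more or fewer of them. For the 14,077 computed steps of whatever class in which one molecule becomes another, the largest with 26 non-hydrogen atoms, the corrections have their median at 0.0 kcal/mol; -0.9 kcal/mol to +1.8 kcal/mol holds four in five; for any such step of a class not counted here the electronic reaction energy stands as the estimate; margin 1.8 kcal/mol. In this class by itself 124 steps are counted: a median correction of +2.1 kcal/mol, with four in five from +1.8 kcal/mol to +2.5 kcal/mol; the step told here stands inside that range. The class's rule gives a further step's reaction energy with zero-point energy as its electronic reaction energy plus 2.1 kcal/mol, give or take 0.4 kcal/mol, as far as that range reaches from the median; a margin here is on the correction alone, not on the reaction energy's own accuracy. Worked on this step, the rule by the count of molecules keeps -38.5 kcal/mol; computed: -36.6 kcal/mol; 1.9 kcal/mol apart, outside the count's margin of 1.8 kcal/mol. Worked with the class's median, -38.5 kcal/mol plus 2.1 kcal/mol comes to -36.4 kcal/mol, 0.2 kcal/mol from the computed -36.6 kcal/mol, inside the class's margin of 0.4 kcal/mol; the nearer estimate is the class's.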